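Faced with `c1ccc([C:3]#[N+:8][S-:5])cc1.Clc1cccc([CH:6]=[CH2:2])c1>>Clc1cccc([C@@H:6]2[C:3](c3ccccc3)=[N:8][S:5][CH2:2]2)c1`, the forecaster reasoned that a high-energy, reactive linear dipole was about to add across a vinyl group. As drawn, from left to right, this step is a 1,3-dipolar cycloaddition of a nitrile sulfide to an alkene. Partner A is `[S-:5][N+:8]#[C:3]c1ccccc1`, which bears C3, S5 and N8, and partner B is `[CH2:2]=[CH:6]c1cccc(Cl)c1`, which bears C2 and C6.

The drawing alone settles the connectivity. Two bonds must form, C3-C6 and S5-C2, and they close a five-membered ring in which C6-C2 drops to a single bond and C3-N8 drops to a double bond. What can anyone claim beyond that, and on what grounds?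

The forecaster reasoned that sulfur is large and soft and that its bond to carbon is long. It expected the S5-C2 contact to stay long at the transition state while still carrying overlap. The forecaster argued that C3-C6 joins two carbons and should have the tighter contact. The forecaster reasoned that a small frontier gap toward a simple alkene should set the height of the barrier, and it thought attack at the substituted alkene carbon would add to that height. It expected a strongly exothermic step because two sigma bonds would replace pi bonds, and that should place the transition state early with long forming bonds.

What has to be known first is whether a genuine saddle point exists. The optimised structure carries a single imaginary frequency of 389i cm-1. How close have the reacting atoms come there? The carbon end shows C3-C6 measuring 2.26 Å at the transition state. The forecast of 2.22 Å for C3-C6 turned out 0.04 Å too short, which counts as a hit. The sulfur end shows S5-C2 measuring 2.51 Å. The forecast of 2.55 Å for S5-C2 turned out 0.04 Å too long, which counts as a hit. A yardstick is needed for these contacts, and the ring supplies it with C3-C6 measuring 1.54 Å at the product end of the path and S5-C2 measuring 1.85 Å.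

Distances leave open how much bonding is present. The charges are IAO charges and the bond orders are of Wiberg's kind, in the IAO basis, at B3LYP-D3(BJ)/def2-SVP. In those terms the transition state has C3-C6 with a bond order of 0.28 at the transition state and S5-C2 with a bond order of 0.38. For the bonds already drawn, the same structure has C3-N8 with a bond order of 2.15 and C6-C2 with a bond order of 1.52. How far has each new bond come? C3-C6 stands at 29% of its change in bond order, and S5-C2 stands at 39% of its change in bond order. On average the two forming bonds stand at 34% of their change in bond order. The blind forecast that the transition state would be early holds: this is an early transition state. Does the path pause anywhere? Along the path the bonds change in one stage.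

Has charge moved between the molecules by this point? Partner A has given up 0.07 e of charge at the transition state, and partner B has taken up 0.07 e of charge at the transition state. How do the two frontier pairings compare? The gap from the HOMO of partner A to the LUMO of partner B at B3LYP-D3(BJ)/def2-SVP, 4.3 eV, and the gap from the HOMO of partner B to the LUMO of partner A at B3LYP-D3(BJ)/def2-SVP, 4.5 eV, are about the same.

Energies can now enter, and unless something else is named, an energy here is an enthalpy at ωB97M-V/def2-TZVP on geometries from B3LYP-D3(BJ)/def2-SVP in the gas phase and a barrier is counted from the separated molecules. What does reaching this geometry cost each molecule? The dipole demands an electronic distortion energy of partner A of 19.1 kcal/mol at B3LYP-D3(BJ)/def2-SVP in the gas phase. The alkene demands an electronic distortion energy of partner B of 6.8 kcal/mol at B3LYP-D3(BJ)/def2-SVP in the gas phase. Against that stands an electronic interaction energy of -24.6 kcal/mol between the two distorted partners at the transition state at B3LYP-D3(BJ)/def2-SVP in the gas phase. What does the whole step release? The ring and its reactants are separated by a -48.4 kcal/mol reaction energy at ωB97M-V/def2-TZVP//B3LYP-D3(BJ)/def2-SVP in the gas phase, in enthalpy, between the separate, relaxed molecules of the two sides.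

That leaves the question of height, and a sceptic will want it from more than one functional. Keeping the structures of the saddle point and of the minima on both sides as B3LYP-D3(BJ)/def2-SVP gave them, the barrier in enthalpy above the separated molecules in the gas phase is 7.8 kcal/mol at M06-2X/def2-TZVP, 2.9 kcal/mol at PBE0-D3(BJ)/def2-TZVP, 6.2 kcal/mol at ωB97X-D/6-311+G(d,p) and 5.2 kcal/mol at ωB97M-V/def2-TZVP. The blind forecast of 13.0 kcal/mol for the barrier in enthalpy above the separated molecules at ωB97M-V/def2-TZVP//B3LYP-D3(BJ)/def2-SVP in the gas phase turned out 7.8 kcal/mol too high.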